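`Cl[C:3]1=[CH:4]C[CH:5]=[CH:9]1.O=C/[CH:1]=[CH:2]/Cl`

Let us start with the bonds on the board. C4-C1 forms and C5-C2 forms; these are the two new bonds between the two molecules. Inside the diene `Cl[C:3]1=[CH:4]C[CH:5]=[CH:9]1`, C4-C3 drops to a single bond and C9-C5 drops to a single bond, while C3-C9 rises to a double bond. In the other molecule, `O=C/[CH:1]=[CH:2]/Cl`, C1-C2 drops to a single bond. With the labels written in, the whole step is `Cl[C:3]1=[CH:4]C[CH:5]=[CH:9]1.O=C/[CH:1]=[CH:2]/Cl>>O=C[C@H:1]1[C@H:4]2C[C@H:5]([CH:9]=[C:3]2Cl)[C@@H:2]1Cl`.

Now we read the substituents off the drawing. C3 carries a chlorine, and C3 is bonded to C4, one end of the diene. C2 carries the other chlorine, and C1 carries the aldehyde group. The product `O=C[C@@H:1]1[C@@H:2](Cl)[C@H:5]2[CH:9]=[C:3](Cl)[C@@H:4]1C2` is a bicycle in which a methylene bridge joins C4 and C5.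

At the saddle point the reacting atoms form a ring of six atoms; the diene is s-cis, and the approach is exo. The geometries we work with, the saddle point and the minima on both sides, were optimised at B3LYP-D3(BJ)/def2-SVP, and every other level is a single point on those geometries.

What do we want to know? How high is the barrier at the level of the geometries? What do the other two levels give for this same saddle point? By how much does each differ from the first?

Before any energy goes on the board, we fix our convention: what follows is electronic energy at B3LYP-D3(BJ)/def2-SVP in the gas phase wherever nothing else is named, with each barrier counted from the separated molecules.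

For the barriers, with the saddle point and the minima on both sides kept as optimised at B3LYP-D3(BJ)/def2-SVP, the barrier in electronic energy above the separated molecules in the gas phase comes to 8.1 kcal/mol at B3LYP-D3(BJ)/def2-SVP, 13.0 kcal/mol at B3LYP-D3(BJ)/def2-TZVP and 10.0 kcal/mol at PBE0-D3(BJ)/def2-TZVP.

The reaction energies get their own corner of the board. For the level of the geometries we write down a reaction energy of -28.5 kcal/mol in electronic energy between the separate, relaxed molecules of the two sides at B3LYP-D3(BJ)/def2-SVP in the gas phase. Beside it we note a reaction energy of -20.9 kcal/mol in electronic energy between the separate, relaxed molecules of the two sides at B3LYP-D3(BJ)/def2-TZVP//B3LYP-D3(BJ)/def2-SVP in the gas phase. The third entry is a reaction energy of -31.8 kcal/mol in electronic energy between the separate, relaxed molecules of the two sides at PBE0-D3(BJ)/def2-TZVP//B3LYP-D3(BJ)/def2-SVP in the gas phase.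

Now we come to the shifts in the barrier, in the same order of levels. Set against B3LYP-D3(BJ)/def2-SVP, B3LYP-D3(BJ)/def2-TZVP//B3LYP-D3(BJ)/def2-SVP raises the barrier, counted from the separated molecules, by 5.0 kcal/mol, both in electronic energy in the gas phase. Set against B3LYP-D3(BJ)/def2-SVP, PBE0-D3(BJ)/def2-TZVP//B3LYP-D3(BJ)/def2-SVP raises the barrier, counted from the separated molecules, by 1.9 kcal/mol, both in electronic energy in the gas phase.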